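I start with what is drawn. The reactant is `O[O:8][CH:5](O)[CH:2]=[O:9]`. C5 carries a hydroxyl group and a hydroperoxy group, the latter attached through O8. Next to C5 sits C2, an aldehyde carbon with a double bond to O9. The product is `O[O:8][CH:2]1[O:9][CH:5]1O`. There the hydroperoxy group hangs on C2, and O9 bridges C2 and C5 in a three-membered ring. The hydroxyl group stays on C5.

I list the changes. C2-O8 forms. C5-O9 forms. C5-O8 breaks. C2-O9 drops to a single bond. The reacting atoms C2, C5, O8 and O9 make a ring of four atoms at the transition state.

What would one expect from this alone? The forecaster reasoned that O8 is nucleophilic enough to add to the carbonyl carbon next door. It reasoned that O9 would pick up negative character as the carbonyl yields, and that O9 would then attack C5 and push O8 off. So the forecaster expected C2-O8 to change before C5-O9. It expected ring closure and cleavage to come as a second, distinguishable phase, so that the path would run in two stages. The forecaster thought the tiny rings and the bridging oxygen should make the barrier high for a neutral molecule. The saddle should sit midway, in the forecaster's view.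

Now I walk the path. I need conventions. On energies: energies are given in electronic energy at B3LYP-D3(BJ)/def2-SVP in the gas phase, unless something else is named, and a barrier is counted from the minimum at the reactant end of the path. On bonding: the bond orders are of Wiberg's kind, in the IAO basis.

I stop at a point on the way up and look at all three bonds around O8 and O9. The calculation gives this much: at 26% of the stretch of the path in which the bonds change the electronic energy at B3LYP-D3(BJ)/def2-SVP in the gas phase is 38.7 kcal/mol above the minimum at the reactant end of the path, with C2-O8 at 2.01 Å (bond order 0.18), C5-O9 at 2.34 Å (0.07), C5-O8 at 1.89 Å (0.57).

Where is the top? The calculation says that the transition state comes at 52% of the stretch of the path in which the bonds change. On that question, the blind forecast that the transition state would be central holds: judged by how far the bond changes have come, the transition state is central.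

How do the three bonds stand at the top? Between the two bonds of O8, at the transition state, C2-O8 is less advanced than C5-O8. Between the two new bonds, at the transition state, C2-O8 is further along than C5-O9.

How high is it? The calculation gives a barrier of 58.0 kcal/mol in electronic energy above the minimum at the reactant end of the path at B3LYP-D3(BJ)/def2-SVP in the gas phase. On the same geometry it also gives a barrier of 59.6 kcal/mol in electronic energy above the minimum at the reactant end of the path at ωB97M-V/def2-TZVP//B3LYP-D3(BJ)/def2-SVP in the gas phase. On the height, the blind forecast of 40.0 kcal/mol for the barrier in electronic energy above the minimum at the reactant end of the path at B3LYP-D3(BJ)/def2-SVP in the gas phase came out 18.0 kcal/mol too low.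

I go past the top. What remains of the old bond to O8, and where is the ring bond of O9? According to the calculation, at 75% of the stretch of the path in which the bonds change the electronic energy at B3LYP-D3(BJ)/def2-SVP in the gas phase is 48.2 kcal/mol above the minimum at the reactant end of the path, with C2-O8 at 1.45 Å (bond order 0.84), C5-O9 at 2.00 Å (0.53), C5-O8 at 2.35 Å (0.05).

Now the sequence over the whole path. For the bond that breaks, along the path C2-O8 lags behind C5-O8. So the forecaster's guess that cleavage of C5-O8 would follow formation of C2-O8 does not hold. On the two new bonds, the blind forecast that C2-O8 would change before C5-O9 along the path holds: along the path C5-O9 lags behind C2-O8.

One question remains: does the path split into phases? On its shape, the forecast that the path would run in two stages does not hold: the path has a single stage.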